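The question is how high the barrier of the step `c1c(F)cc(cc1)[C:1](=O)/[CH:6]=[CH:4]/c1cc(c2occc2c1OC)OC.COC(C[S-:3])=O>>[O-]/[C:1](=[CH:6]\[C@H:4](c1cc(c2occc2c1OC)OC)[S:3]CC(=O)OC)c1cc(ccc1)F` stands and how far apart C4 and S3 are at the transition state. The forecaster reasoned that the sulfur anion S3 would attack C4 and push charge through the C4-C6 double bond onto the carbonyl oxygen, giving an enolate. The reaction is a conjugate addition of a thiolate to an unsaturated carbonyl compound. In the reactants S3 carries the negative charge and C4-C6 is a double bond; in the product C4-S3 is a new bond, C4-C6 is a single bond, C6-C1 is a double bond, the carbonyl double bond has become a single bond and the negative charge stands on the oxygen on C1.

The forecaster saw the drawings, the bonds that change, the method and what was asked, and no number. The forecaster thought that a bare anion held close to a polarizable neutral partner in the gas phase would face only a small intrinsic barrier. It reasoned that a soft, strong sulfur nucleophile would suit the soft carbon C4. The neighbouring ester group should stabilize the thiolate somewhat, but the forecaster judged it to remain reactive. The forecaster expected the electron-rich aryl ring on C4 to donate into the enone and to raise the barrier. Addition would sacrifice that extended conjugation. Weak contacts from the thiolate to aromatic and vinylic hydrogens should stabilize the two partners before reaction, and these contacts should be partly lost at the saddle point. The fluorophenyl group on C1 should work the other way and help to stabilize the developing enolate charge. The forecaster judged that thiolate and enolate would be of roughly comparable stability once the new bond was counted. That should place the transition state around the middle of the step, or slightly late. The forming bond should stand clearly longer than a normal carbon-sulfur single bond.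

Behind structures and energies stands OrbMol v2, a neural network potential. The potential was fitted to ωB97M-V/def2-TZVPD. A small network trained on related steps at the potential's target DFT level corrected geometries and energies alike. Counting starts at the complex of the two partners, in gas-phase electronic energy. The computation yields a 5.4 kcal/mol barrier. The blind guess of 7.0 kcal/mol for the barrier lies 1.6 kcal/mol over the calculated value. The step as a whole comes with an energy change of 0.9 kcal/mol from start to end of the path. The start is one located arrangement of the partners, in one conformer, which need not be the lowest.

Now the structure of the saddle point. GFN2-xTB gave both the charges and the Wiberg bond orders. The thioglycolate thiolate has given up electron density at the saddle point, and the substrate has taken up electron density at the saddle point. The computed structure shows a C4-S3 bond order of 0.29 at the transition state, with a C4-C6 bond order of 1.51 and a C6-C1 bond order of 1.20. The distance between the reacting atoms remains. The computed geometries have C4-S3 measuring 1.91 Å at the product end of the path and C4-S3 at 2.55 Å in the transition structure. The guess of 2.40 Å for C4-S3 is 0.15 Å shorter than the calculated value. The saddle point lies below the separated partners.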